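How high is the barrier of the step `Cl[C:7]([CH:4]=[CH2:6])=[CH2:2].COC(=O)C[CH:9]=[O:5]>>COC(=O)C[C@@H:9]1[CH2:6][CH:4]=[C:7](Cl)[CH2:2][O:5]1`, and how does that number shift with the kind of energy and the level of theory?

In the diene `[CH2:6]=[CH:4][C:7](=[CH2:2])Cl`, chlorine sits on C7, next to the methylene end C2, and the other methylene end, C6, is bonded to C4. In `COC(=O)C[CH:9]=[O:5]`, the aldehyde carbon C9 carries a methylene group that bears the ester group, and O5 is the aldehyde oxygen. As drawn, from left to right, this step is a hetero-Diels-Alder reaction of a diene with a heterodienophile. Two bonds form, C6-C9 and C2-O5. C6-C4, C7-C2 and C9-O5 each drop to a single bond, and C4-C7 rises to a double bond. The transition state is endo, and the reacting atoms form a ring of six atoms there. The product `COC(=O)C[C@@H]1CC=C(Cl)CO1` carries a six-membered ring with one oxygen in it.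

The forecaster reasoned that the carbonyl pi bond would be strong and the orbital match poor. It reasoned that this would make the uncatalysed step sluggish. The ester group one carbon away should lower the barrier somewhat. For the whole step the forecaster reasoned that giving up the carbonyl and carbon-carbon pi bonds for two new sigma bonds would be clearly downhill. It expected less energy release than in the all-carbon version, since the carbonyl pi bond given up would be strong.

Unless something else is named, barriers are counted from the separated molecules and given in electronic energy, in the gas phase, at ωB97M-V/def2-TZVP//B3LYP-D3(BJ)/def2-SVP. The calculation gives a 24.6 kcal/mol barrier at ωB97M-V/def2-TZVP//B3LYP-D3(BJ)/def2-SVP in the gas phase, in electronic energy, above the separated molecules. The blind forecast of 26.0 kcal/mol for the barrier in electronic energy above the separated molecules at ωB97M-V/def2-TZVP//B3LYP-D3(BJ)/def2-SVP in the gas phase proved 1.4 kcal/mol too high, which counts as a hit.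

That figure is the starting point for the other kinds of energy. Zero-point energy brings a 26.9 kcal/mol barrier at ωB97M-V/def2-TZVP//B3LYP-D3(BJ)/def2-SVP in the gas phase, in electronic energy with zero-point energy, above the separated molecules. Enthalpy comes next and yields a 25.9 kcal/mol barrier at ωB97M-V/def2-TZVP//B3LYP-D3(BJ)/def2-SVP in the gas phase, in enthalpy, above the separated molecules. The free energy of activation is the free energy of the saddle point minus that of the separated molecules in their chosen standard state. The harmonic treatment gives a 40.5 kcal/mol barrier at ωB97M-V/def2-TZVP//B3LYP-D3(BJ)/def2-SVP in the gas phase, in free energy (harmonic, 1 atm), above the separated molecules. Treating the low modes after Grimme leads to a 41.2 kcal/mol barrier at ωB97M-V/def2-TZVP//B3LYP-D3(BJ)/def2-SVP in the gas phase, in free energy (low modes after Grimme, 1 atm), above the separated molecules. A change of standard state brings a 38.6 kcal/mol barrier at ωB97M-V/def2-TZVP//B3LYP-D3(BJ)/def2-SVP in the gas phase, in free energy (harmonic, 1 M), above the separated molecules. With both that standard state and the Grimme treatment in place, the saddle point stands at a 39.3 kcal/mol barrier at ωB97M-V/def2-TZVP//B3LYP-D3(BJ)/def2-SVP in the gas phase, in free energy (low modes after Grimme, 1 M), above the separated molecules.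

The geometries can stay as they are while the level of theory varies. The barrier in electronic energy above the separated molecules in the gas phase, always with the saddle point and the minima on both sides as optimised at B3LYP-D3(BJ)/def2-SVP, comes to 18.7 kcal/mol at B3LYP-D3(BJ)/def2-SVP, 20.6 kcal/mol at M06-2X/6-31G(d), 16.9 kcal/mol at PBE0-D3(BJ)/def2-SVP, 22.3 kcal/mol at ωB97X-D/def2-SVP and 24.6 kcal/mol at ωB97M-V/def2-TZVP. First, with B3LYP-D3(BJ)/def2-SVP as the reference, M06-2X/6-31G(d)//B3LYP-D3(BJ)/def2-SVP gives a barrier, counted from the separated molecules, that is 1.9 kcal/mol higher, in electronic energy in the gas phase. Next, with B3LYP-D3(BJ)/def2-SVP as the reference, PBE0-D3(BJ)/def2-SVP//B3LYP-D3(BJ)/def2-SVP gives a barrier, counted from the separated molecules, that is 1.8 kcal/mol lower, in electronic energy in the gas phase. Finally, with B3LYP-D3(BJ)/def2-SVP as the reference, ωB97X-D/def2-SVP//B3LYP-D3(BJ)/def2-SVP gives a barrier, counted from the separated molecules, that is 3.6 kcal/mol higher, in electronic energy in the gas phase.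

Now to where the step leads. The path ends with a reaction energy of -25.5 kcal/mol at ωB97M-V/def2-TZVP//B3LYP-D3(BJ)/def2-SVP in the gas phase, in electronic energy, between the minima at the two ends of the path. It also shows a reaction energy of -23.2 kcal/mol at B3LYP-D3(BJ)/def2-SVP in the gas phase, in electronic energy, between the minima at the two ends of the path. The separate molecules show a reaction energy of -30.3 kcal/mol at ωB97M-V/def2-TZVP//B3LYP-D3(BJ)/def2-SVP in the gas phase, in electronic energy, between the separate, relaxed molecules of the two sides. On the energy of the whole step, the blind forecast of -19.0 kcal/mol for the reaction energy in electronic energy between the separate, relaxed molecules of the two sides at ωB97M-V/def2-TZVP//B3LYP-D3(BJ)/def2-SVP in the gas phase proved 11.3 kcal/mol too high.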